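`C=[C:1]1[O:9][C:3](=O)[C@@:4]1(C)C(F)(F)F`

The four bonds to name are C4-C1, C3-O9, C4-C3 and O9-C1, all of them ring bonds of the reactant in `C=[C:1]1[O:9][C:3](=O)[C@@:4]1(C)C(F)(F)F>>C=[C:1]=[O:9].C[C:4](C(F)(F)F)=[C:3]=O`. As drawn, from left to right, this step is a [2+2] cycloreversion of a 4-alkylidene beta-lactone to two ketenes.

The reactant is one neutral molecule with one four-membered ring, whose atoms run C1, O9, C3, C4 and back to C1. C1 carries an exocyclic methylene group through a carbon-carbon double bond, and beyond that it has its two ring bonds, to O9 and to C4. C3 carries a carbonyl oxygen, and its two ring bonds go to O9 and to C4. O9 is the ring oxygen: it joins the alkene carbon C1 to the carbonyl carbon C3. C4 is a quaternary carbon, the one stereocentre as drawn, and its four bonds go to C1, C3, a methyl group and a trifluoromethyl group.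

C4-C1 breaks and C3-O9 breaks. These two bonds stand opposite each other in the ring and share no atom. The other two ring bonds, C4-C3 and O9-C1, also share no atom, and they stay: C4-C3 rises to a double bond, and O9-C1 rises to a double bond. No bond forms between atoms that are separate in the reactant. The methylene group, the carbonyl oxygen, the methyl group and the trifluoromethyl group stay bonded as drawn.

The ring is gone from both products. In `C=[C:1]=[O:9]`, C1 now bears a double bond to O9 beside its double bond to the methylene carbon. In `C[C:4](=[C:3]=O)C(F)(F)F`, C3 now bears a double bond to C4 beside its double bond to the carbonyl oxygen, and C4, with its methyl and trifluoromethyl groups, is no longer a stereocentre.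

In this class one molecule passes through the saddle point; level, geometries and harmonic frequencies: B3LYP-D3(BJ)/def2-SVP; an ideal gas, 298.15 K, 1 atm; barriers count from the reactant at its lowest located minimum. From electronic to Gibbs free energy a barrier adds three changes: zero-point energy, thermal enthalpy, and entropy times minus the temperature. The barrier goes from 53.2 kcal/mol in electronic energy to 49.6 kcal/mol in free energy: by -3.6 kcal/mol. By itself the entropy term is -1.1 kcal/mol: on one molecule's way to the saddle point, translation and nearly all rotation stay as they were. In the 55 reactions counted for this class the median correction is -3.2 kcal/mol, four in five from -3.7 kcal/mol to -2.8 kcal/mol; here it lies inside that range. What to try on a further reaction of the class: take off 3.2 kcal/mol, allow a margin of 0.5 kcal/mol; at least four cases in five stayed inside that. 53.2 kcal/mol less 3.2 kcal/mol leaves 50.0 kcal/mol; computed: 49.6 kcal/mol; the gap, 0.4 kcal/mol, lies inside the margin.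

How often such an estimate holds was counted on some computed cases of the class; for further cases it may hold less often.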